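`C[C:3]1=[C:4](C)C[CH2:6][C:8]1=O`

Two single bonds trade places here: C6-C4 forms and C6-C8 breaks. The starting material is `C[C:3]1=[C:4](C)C[CH2:6][C:8]1=O`, a five-membered ring that holds a ketone at C8, a double bond from C3 to C4 with a methyl group on each of these carbons, and two methylene groups, one of which is C6. C6 is bonded to the carbonyl carbon C8. In the product `C[C:3](=[C:8]=O)[C:4]1(C)C[CH2:6]1` the same C6 is bonded to C4, and with the other methylene group it closes a three-membered ring on C4. C8 keeps its oxygen and is left with C3 as its only carbon neighbour.

The remaining two bonds adjust to this. C8-C3 rises to a double bond, so that C3, C8 and the oxygen make up a ketene unit. C3-C4 drops to a single bond, and it becomes the link between the ketene carbon C3 and the ring carbon C4, which now carries four carbon substituents. At the saddle point the reacting atoms C3, C4, C6 and C8 form a ring of four atoms, with the methylene carbon passing from one end of the three-carbon chain to the other.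

Everything happens within one molecule, and nothing else is needed for the step as drawn. What a chemist wants to hear next is the price. How high is the barrier for moving C6 across? And how does that figure depend on the level at which the energy is evaluated?

A word on the bookkeeping comes ahead of any figure: energies are given in electronic energy at B3LYP-D3(BJ)/def2-SVP in the gas phase, unless something else is named, and a barrier is counted from the minimum at the reactant end of the path. The saddle point and the two minima beside it were optimised at that level, and each of the other levels is an energy evaluation on those structures.

For the migration of the methylene carbon, with the saddle point and the minima on both sides kept as optimised at B3LYP-D3(BJ)/def2-SVP, the barrier in electronic energy above the minimum at the reactant end of the path in the gas phase comes to 83.4 kcal/mol at B3LYP-D3(BJ)/def2-SVP, 83.2 kcal/mol at B3LYP/def2-SVP, 83.6 kcal/mol at M06-2X/def2-TZVP and 84.7 kcal/mol at ωB97M-V/def2-TZVP.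

The reaction energies make a separate matter. What does it cost to hold the ketene and the small ring in place of the enone? At the geometry's own level the answer is a 39.5 kcal/mol reaction energy in electronic energy between the minima at the two ends of the path at B3LYP-D3(BJ)/def2-SVP in the gas phase. Next stands a 39.3 kcal/mol reaction energy in electronic energy between the minima at the two ends of the path at B3LYP/def2-SVP//B3LYP-D3(BJ)/def2-SVP in the gas phase. The third level yields a 34.5 kcal/mol reaction energy in electronic energy between the minima at the two ends of the path at M06-2X/def2-TZVP//B3LYP-D3(BJ)/def2-SVP in the gas phase. The fourth comes to a 37.9 kcal/mol reaction energy in electronic energy between the minima at the two ends of the path at ωB97M-V/def2-TZVP//B3LYP-D3(BJ)/def2-SVP in the gas phase.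

Now the barriers again, this time as shifts, level by level in the order used above. Set against B3LYP-D3(BJ)/def2-SVP, B3LYP/def2-SVP//B3LYP-D3(BJ)/def2-SVP moves the barrier, counted from the minimum at the reactant end of the path, by 0.2 kcal/mol, which counts as about the same, both in electronic energy in the gas phase. Set against B3LYP-D3(BJ)/def2-SVP, M06-2X/def2-TZVP//B3LYP-D3(BJ)/def2-SVP moves the barrier, counted from the minimum at the reactant end of the path, by 0.2 kcal/mol, which counts as about the same, both in electronic energy in the gas phase. Set against B3LYP-D3(BJ)/def2-SVP, ωB97M-V/def2-TZVP//B3LYP-D3(BJ)/def2-SVP raises the barrier, counted from the minimum at the reactant end of the path, by 1.3 kcal/mol, both in electronic energy in the gas phase.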